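How far has each of the four forming and breaking bonds come at the saddle point when one ether gives three molecules in a single step?

The reactant is `CC[C@@H](C)OC`, labelled `C[CH2:5][C@@H:2](C)[O:8][CH3:7]`. The products are `C/[CH:5]=[CH:2]/C`, `[H][H]` and `[CH2:7]=[O:8]`. Reading the drawings: C2 carries the methoxy oxygen O8, a methyl group and the neighbouring carbon C5. C5 holds H5, and the methoxy carbon C7 holds H7. Three bonds break, namely C5-H5, C2-O8 and C7-H7. One bond forms, H5-H7. C5-C2 rises to a double bond, and O8-C7 rises to a double bond as well. The reacting atoms H5, C5, C2, O8, C7 and H7 make a ring of six atoms at the transition state.

Questions for myself. How long are the four bonds at the saddle point? Which has made the bigger share of its change, the carbon-oxygen bond or the new bond between the two hydrogens? Does the saddle point look like reactant or like products? How high is the barrier?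

The saddle point and the energies at B97-D3/def2-mSVP are those of the data set of Grambow, Pattanaik and Green: electronic energies in the gas phase, each side as the set optimised it, the molecules of a side together as one complex. The set checked that the motion of the imaginary mode fits the bonds that change and reports no path followed down from the saddle point. Bond orders (Wiberg, IAO basis) and IAO charges are ours, at B3LYP-D3(BJ)/def2-SVP on the set's geometries, as is any energy named at that level.

For reference, the ether has a C2-O8 distance of 1.43 Å in the reactant and a C5-H5 distance of 1.10 Å. The optimised saddle point shows lengths of 0.89 Å for H5-H7 and 1.46 Å for C5-H5 and 2.27 Å for C2-O8 and 1.51 Å for C7-H7 at the transition state. The hydrogen pair can be set beside an H5-H7 distance of 0.75 Å in the products' complex.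

On shares of change: C2-O8 stands at 75% of its change in bond order at the transition state, and H5-H7 stands at 52% of its change in bond order. Setting these two side by side, C2-O8 is further along than H5-H7 at the transition state. The two bonds from carbon to hydrogen: C5-H5 stands at 64% of its change in bond order at the transition state, and C7-H7 stands at 65% of its change in bond order. Over the whole set, the four forming and breaking bonds have made 64% of their change in bond order on average, and the calculation also gives a synchronicity of 0.94 at the transition state. As for which side it looks like, this is a late transition state.

Does H7 keep its charge? The charge analysis has H7 with a charge of 0.11 e in the reactant and H7 with a charge of 0.00 e at the transition state.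

Now the energies. The computed climb is a barrier above the reactant that comes to 64.5 kcal/mol. Comparing the two sides yields a 37.6 kcal/mol reaction energy. For the way back there is a reverse barrier of 26.9 kcal/mol above the products' complex. A second calculation, at the more reliable ωB97M-V/def2-TZVP//B3LYP-D3(BJ)/def2-SVP, gives this step a forward barrier of 79.3 kcal/mol and a reaction energy of +43.1 kcal/mol.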